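In `N=[C:8]=[NH:6].[O:7]=[CH:9][OH:1]>>N=[C:8]([NH2:6])[O:7][CH:9]=[O:1]` the bonds to be made are N6-H1 and C8-O7, and the bond to be broken is O1-H1. As drawn, from left to right, this step is an addition of a carboxylic acid to a carbodiimide over a ring of six, giving the O-acylisourea. One reactant, `N=[C:8]=[NH:6]`, is the parent carbodiimide: its central carbon C8 is doubly bonded to N6 and to an unlabelled nitrogen, and each of these nitrogens bears one hydrogen. The other reactant, `[O:7]=[CH:9][OH:1]`, is formic acid: C9 bears one hydrogen, the carbonyl oxygen O7 and the hydroxyl oxygen O1, and O1 bears H1. Along the drawn change, N6-C8 drops to a single bond, O7-C9 drops to a single bond and C9-O1 rises to a double bond. In the product `N=[C:8]([NH2:6])[O:7][CH:9]=[O:1]`, N6 is an amino nitrogen with two hydrogens, and O7 bridges C8 and the formyl carbon C9. The level is B3LYP-D3(BJ)/def2-SVP throughout, and the kind of energy is electronic; the geometries are those optimised in the gas phase, and a solvent model enters by single-point energies on them; every barrier is taken from the separated molecules. From the gas phase to a conductor-like polarizable continuum model of toluene this step's barrier goes from 4.2 kcal/mol to 6.8 kcal/mol: the change of medium shifts the barrier by +2.6 kcal/mol. With 31 steps of this class counted, eight of ten shifts lie from +1.7 kcal/mol to +2.6 kcal/mol, around a median of +2.3 kcal/mol; this step is one of the counted; it lies at the upper edge of that span. Should a further step of the class come up, its barrier in the gas phase plus 2.3 kcal/mol stands for the one in the conductor-like model of toluene; the margin on that is 0.6 kcal/mol, the span's greatest distance from the median; the margin speaks of the shift alone and leaves open whether the continuum model is right. On the present step 4.2 kcal/mol plus 2.3 kcal/mol comes out at 6.5 kcal/mol, while the conductor-like model of toluene gives 6.8 kcal/mol, so that 0.3 kcal/mol lies between the two, inside the margin; had nothing been added, 2.6 kcal/mol would lie between the two. On the same geometries the more reliable ωB97M-V/def2-TZVP gives this step a gas-phase barrier of 11.0 kcal/mol.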